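I start with the ring in which the bonds change, and I read its atoms off the reaction as drawn, `O=C(C(F)(F)F)/[CH:3]=[S+:6]/[O-:2].C[C:9]#[C:1]c1ccoc1>>C[C:9]1=[C:1](c2ccoc2)[O:2][S:6][C@H:3]1C(=O)C(F)(F)F`. At the saddle point the reacting atoms form a ring of five atoms: C3, S6, O2, C1 and C9. On the left, C3 carries one hydrogen and a carbonyl group with a trifluoromethyl group on it. C3 is double-bonded to S6, which has a formal positive charge. O2 is bonded to S6 and has a formal negative charge. The other molecule has a triple bond, C9-C1. C9 bears a methyl group and C1 bears the furan ring. Two bonds form: C3-C9 and O2-C1. C3-S6 drops to a single bond. C9-C1 is a double bond in the product.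

The step drawn here, read from left to right, is a 1,3-dipolar cycloaddition of a sulfine (a thiocarbonyl oxide) to an alkyne. This sulfine has two forms, and this step starts from the one with the larger group on carbon across from the oxygen; its barrier and reaction energy count from that form alone.

The structures are read, and the energies are open. The saddle point and the minima on both sides were optimised at B3LYP-D3(BJ)/def2-SVP. Every other level I use is a single point on those same geometries. How high is the barrier at the level of the geometries? How far does the barrier differ at each other level, and what reaction energy does each give?

For all that comes, the level is B3LYP-D3(BJ)/def2-SVP in the gas phase, the energies are given in electronic energy and a barrier is counted from the separated molecules, unless something else is named. I begin at home. The step costs an 11.5 kcal/mol barrier in electronic energy above the separated molecules at B3LYP-D3(BJ)/def2-SVP in the gas phase. Between its two sides lies a -61.1 kcal/mol reaction energy in electronic energy between the separate, relaxed molecules of the two sides at B3LYP-D3(BJ)/def2-SVP in the gas phase.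

Now I keep the functional of those geometries and change only the basis set. The step now carries a 19.1 kcal/mol barrier in electronic energy above the separated molecules at B3LYP-D3(BJ)/def2-TZVP//B3LYP-D3(BJ)/def2-SVP in the gas phase. Its two sides are separated by a -42.8 kcal/mol reaction energy in electronic energy between the separate, relaxed molecules of the two sides at B3LYP-D3(BJ)/def2-TZVP//B3LYP-D3(BJ)/def2-SVP in the gas phase. With B3LYP-D3(BJ)/def2-SVP as the reference, B3LYP-D3(BJ)/def2-TZVP//B3LYP-D3(BJ)/def2-SVP gives a barrier, counted from the separated molecules, that is 7.6 kcal/mol higher, in electronic energy in the gas phase.

I hold that basis set and change the functional. The same saddle point carries an 18.8 kcal/mol barrier in electronic energy above the separated molecules at PBE0-D3(BJ)/def2-TZVP//B3LYP-D3(BJ)/def2-SVP in the gas phase. Beside it stands a -51.3 kcal/mol reaction energy in electronic energy between the separate, relaxed molecules of the two sides at PBE0-D3(BJ)/def2-TZVP//B3LYP-D3(BJ)/def2-SVP in the gas phase. With B3LYP-D3(BJ)/def2-SVP as the reference, PBE0-D3(BJ)/def2-TZVP//B3LYP-D3(BJ)/def2-SVP gives a barrier, counted from the separated molecules, that is 7.3 kcal/mol higher, in electronic energy in the gas phase.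

Next I return to the basis set of the geometries and take another functional. This single point yields an 18.4 kcal/mol barrier in electronic energy above the separated molecules at ωB97X-D/def2-SVP//B3LYP-D3(BJ)/def2-SVP in the gas phase. With it comes a -65.8 kcal/mol reaction energy in electronic energy between the separate, relaxed molecules of the two sides at ωB97X-D/def2-SVP//B3LYP-D3(BJ)/def2-SVP in the gas phase. With B3LYP-D3(BJ)/def2-SVP as the reference, ωB97X-D/def2-SVP//B3LYP-D3(BJ)/def2-SVP gives a barrier, counted from the separated molecules, that is 6.9 kcal/mol higher, in electronic energy in the gas phase.

One level remains, with a basis set of its own. The saddle point comes out with a 20.6 kcal/mol barrier in electronic energy above the separated molecules at B3LYP/6-31G(d)//B3LYP-D3(BJ)/def2-SVP in the gas phase. Its partner is a -49.5 kcal/mol reaction energy in electronic energy between the separate, relaxed molecules of the two sides at B3LYP/6-31G(d)//B3LYP-D3(BJ)/def2-SVP in the gas phase. With B3LYP-D3(BJ)/def2-SVP as the reference, B3LYP/6-31G(d)//B3LYP-D3(BJ)/def2-SVP gives a barrier, counted from the separated molecules, that is 9.1 kcal/mol higher, in electronic energy in the gas phase.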